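Look at the chain of `N[CH2:9][C@H:3](N)[CH2:7][CH:5]=O` with me and read the groups off the drawing. C3 carries an amino group and sits between two methylene carbons, C9 and C7. C9 bears the other amino group. C7 is tied to C5, the carbon of the aldehyde group. So the four labelled carbons run C9, C3, C7, C5 along the chain.

What has to happen to reach `N[CH:3]=[CH2:7]` and `N[CH2:9][CH:5]=O`? Two bonds break and one bond forms. C3-C9 breaks, C7-C5 breaks, and C9-C5 forms, so the aminomethyl carbon ends up on the aldehyde carbon. What stays of the middle of the chain? C3 and C7, and C3-C7 rises to a double bond, with the amino group still on C3. At the saddle point the reacting atoms C9, C3, C7 and C5 form a ring of four atoms.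

The saddle point and the minima on both sides of it were optimised at B3LYP-D3(BJ)/def2-SVP in the gas phase; every other level named below is a single point on those geometries. That leaves you with questions. How high is the barrier of this exchange of partners? By how much does the number differ when another level evaluates the same structures? And what does the step cost between its two end points?

Before any energy, the convention: energies are given in electronic energy at B3LYP-D3(BJ)/def2-SVP in the gas phase, unless something else is named, and a barrier is counted from the minimum at the reactant end of the path.

Take the shifts one level at a time. For the saddle point of this step, going from B3LYP-D3(BJ)/def2-SVP to M06-2X/def2-TZVP//B3LYP-D3(BJ)/def2-SVP, in electronic energy in the gas phase, raises the barrier, counted from the minimum at the reactant end of the path, by 4.2 kcal/mol. Then the other single-point level: going from B3LYP-D3(BJ)/def2-SVP to ωB97M-V/def2-TZVP//B3LYP-D3(BJ)/def2-SVP, in electronic energy in the gas phase, raises the barrier, counted from the minimum at the reactant end of the path, by 5.3 kcal/mol.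

Now the barriers themselves, in the same order. On the optimised structures, the barrier in electronic energy above the minimum at the reactant end of the path in the gas phase, always with the saddle point and the minima on both sides as optimised at B3LYP-D3(BJ)/def2-SVP, comes to 67.1 kcal/mol at B3LYP-D3(BJ)/def2-SVP, 71.3 kcal/mol at M06-2X/def2-TZVP and 72.4 kcal/mol at ωB97M-V/def2-TZVP.

What about the end points? At the geometry's own level the calculation finds a 10.8 kcal/mol reaction energy in electronic energy between the minima at the two ends of the path at B3LYP-D3(BJ)/def2-SVP in the gas phase. Next you have an 11.9 kcal/mol reaction energy in electronic energy between the minima at the two ends of the path at M06-2X/def2-TZVP//B3LYP-D3(BJ)/def2-SVP in the gas phase. The remaining single point yields a 12.5 kcal/mol reaction energy in electronic energy between the minima at the two ends of the path at ωB97M-V/def2-TZVP//B3LYP-D3(BJ)/def2-SVP in the gas phase.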